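Bonds to make and break, on `CC(=O)O[C:7](=[CH2:6])[CH2:9][O:2][C:5]#[N:8]>>CC(=O)O[C:7]([CH2:6][N:8]=[C:5]=[O:2])=[CH2:9]`: N8-C6 forms and O2-C9 breaks. The reactant is an allyl cyanate with an acetate attached to the allyl unit. Its methylene carbon C9 carries O2, O2 carries the cyano carbon C5, and C5 is triple-bonded to N8. C9 is attached to C7, the middle carbon of the allyl unit, and C7 is double-bonded to the terminal methylene carbon C6. The acetoxy group sits on C7 through its ester oxygen, next to both C6 and C9. The reacting atoms O2, C5, N8, C6, C7 and C9 form a ring of six atoms at the transition state. The product is an isocyanate, with N8 now bound to the methylene carbon C6. At the allyl end, C7-C6 drops to a single bond and C9-C7 rises to a double bond, leaving C9 as the new terminal methylene. In the other unit, N8-C5 drops to a double bond and C5-O2 rises to a double bond, and C5 now bears two double bonds, one to N8 and one to O2.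

This reaction's class has a card (a summary in numbers, counted over reactions of one class), which rests on 34 reactions of our own computing; each is, as drawn, a [3,3]-sigmatropic rearrangement of an allylic cyanate or thiocyanate to an isocyanate or isothiocyanate; all of them start from an allyl cyanate. From member to member of the card the group on the middle allyl carbon of the cyanate changes; as drawn they differ in nothing else. A barrier counts from the minimum at the reactant end of the path; all energies are electronic, at ωB97M-V/def2-TZVP//B3LYP-D3(BJ)/def2-SVP in the gas phase. With 20.0 kcal/mol as their median, eight of ten of the card's barriers fall between 18.8 kcal/mol and 23.4 kcal/mol. Tried on its own members, each left out in turn, the median of the others misses the calculated barrier by 1.3 kcal/mol on the mean; 79% of these estimates lie within two kcal/mol. Left out in its turn, this reaction is given 20.0 kcal/mol. This reaction's barrier from the calculation itself is 21.3 kcal/mol. That lies inside the span of the card's middle eight tenths. Estimate and calculation lie 1.3 kcal/mol apart, the estimate too low; on the mean the card errs by 1.3 kcal/mol, so this miss is about as large. At the saddle point, N8-C6 spans 2.33 Å to 2.44 Å over the card's middle eight tenths, is estimated at 2.41 Å and calculated at 2.38 Å; O2-C9 spans 1.97 Å to 2.07 Å over the card's middle eight tenths, is estimated at 2.02 Å and calculated at 2.02 Å.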